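How high is the barrier when an aromatic ring swings past its neighbour about the single bond that joins them? The inquiry starts at the drawing, with the atoms on either side of that bond, and then follows each molecule along its path. In each the step is the passage of two linked aromatic rings through one plane. The points along each path are named before the turn, at the transition state and after the turn, and the atom labels in the drawings mark the atoms that meet along the way. Behind structures and energies stands a neural network potential, OrbMol v2.

The first molecule, `[CH3:2][c:7]1cc(OC)c[cH:4][c:1]1-[c:3]1[c:6](C)cc2n([n:5]1)c(C)nc2C(CC)CC`, case A, joins a benzene ring at C1 to a fused bicyclic ring system at C3. The benzene ring carries a methoxy group opposite C1, and the fused system carries a methyl group and a branched alkyl group on the ring that does not hold C3. Next to the axis of case A, C6 bears a methyl group, N5 is bare, C7 bears a methyl group and C4 bears a hydrogen. In the flat form of case A C7 lines up with N5, and C4 with C6. The twist of one ring against the other of case A goes from about 70° before the turn to 0° in the transition state and to about 70° after the turn. Where C7 of case A passes N5, the nearest approach is H2···N5 at 2.46 Å.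

The second molecule, `c1(C(F)(F)F)ccc(cc1)[C@@H](N(CCC)c1[n:8][c:9](-[c:14]2[cH:12]cc(OC)c[c:10]2[CH3:13])[n:11](C)n1)CC`, case B, joins the same kind of methoxy-bearing benzene ring at C14 to a triazole ring at C9. The far carbon of the triazole ring carries an amino nitrogen with a propyl group and a branched group ending in a trifluoromethyl-bearing benzene ring. Next to the axis of case B, C12 bears a hydrogen, C10 bears a methyl group, N8 is bare and N11 bears a methyl group. In the flat form of case B C10 lines up with N8, and C12 with N11. Before the turn the twist of one ring against the other of case B is about 55°, at the saddle point 0°, after the turn about 55°. On the edge where C10 of case B faces N8, the closest contact at the saddle point is H13···N8 at 2.54 Å.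

The third molecule, `c1cc[c:17]([c:19]([cH:20]1)-[n:22]1[c:15](=S)c2c(n[c:18]1[CH3:16])cc(cc2)N)C`, case C, places a nitrogen on the axis: N22 belongs to a fused bicyclic ring system and bonds to C19 of a benzene ring. The fused system carries an amino group on its outer ring, away from the axis. Around N22-C19 of case C, C18 bears a methyl group, C15 bears a sulfur substituent, C17 bears a methyl group and C20 bears a hydrogen. At the saddle point C18 of case C faces C20 and C15 faces C17. The angle between the two ring planes of case C moves from about 90° through 13° in the transition structure to about 90°. Where C18 of case C passes C20, the nearest approach is H16···H20 at 2.33 Å.

With the drawings read, how do the barriers rank? Numbers mean gas-phase electronic energy, counted from the first minimum. The computed path crosses a saddle point 10.3 kcal/mol above the start for case A. A single starting conformer stands behind each barrier. The end minus the start of case A comes to 0.1 kcal/mol, and the two count as level. The potential imitates ωB97M-V/def2-TZVPD. The next path gives a barrier of 5.1 kcal/mol for case B. The end minus the start of case B comes to 0.0 kcal/mol, and the two count as level. One saddle point was computed per molecule, and more may exist. The last path carries a barrier of 36.0 kcal/mol for case C. Ranked by rising barrier: case B, case A, case C. The end minus the start of case C comes to 0.0 kcal/mol, and the two count as level. These molecules differ in more than the groups next to the axis.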